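We have `Brc1ccc([CH:2]=[CH2:1])cc1.C[C:6](=[O:10])[O:8][OH:7]>>Brc1ccc([C@H:2]2[CH2:1][O:7]2)cc1.C[C:6]([OH:10])=[O:8]` on the board, so let us read what sits next to the reacting atoms. C2 carries a phenyl ring with bromine para to the alkene, and C1 is a bare methylene end. O7 is the outer oxygen of the peracid: it bears H7 and is bonded to O8, and O8 is bonded to C6. C6 bears the carbonyl oxygen O10 and a methyl group.

The step drawn here, read from left to right, is an epoxidation of an alkene by a peracid (the Prilezhaev reaction).

Comparing the two sides, C1-O7, C2-O7 and H7-O10 form, while O7-H7 and O7-O8 break. The ring drawn on the right has three atoms.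

How hard should this be? From the structures alone, the forecaster reasoned that the aryl group at C2 should ease the attack on O7 by conjugation and by stabilising a slight positive charge there. The forecaster judged that the para bromine should raise the barrier slightly. The forecaster assumed a modestly reactive peracid and expected a barrier toward the lower end for this kind of alkene. For the overall energy, the forecaster reasoned that a weak O7-O8 bond and the alkene pi bond would give way to two carbon-oxygen bonds and a strong H7-O10 bond. It expected the step to be strongly exothermic even after paying for the three-membered ring and the lost conjugation.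

Now we need a number for the climb. The level is ωB97M-V/def2-TZVP//B3LYP-D3(BJ)/def2-SVP in the gas phase, the energies are given in electronic energy and a barrier is counted from the separated molecules, unless something else is named. For our saddle point the calculation gives a 25.0 kcal/mol barrier in electronic energy above the separated molecules at ωB97M-V/def2-TZVP//B3LYP-D3(BJ)/def2-SVP in the gas phase. The blind forecast of 14.5 kcal/mol for the barrier in electronic energy above the separated molecules at ωB97M-V/def2-TZVP//B3LYP-D3(BJ)/def2-SVP in the gas phase was 10.5 kcal/mol too low.

Let us put other levels on the board beside it. With the saddle point and the minima on both sides kept as optimised at B3LYP-D3(BJ)/def2-SVP, the barrier in electronic energy above the separated molecules in the gas phase comes to 12.6 kcal/mol at B3LYP-D3(BJ)/def2-SVP, 28.1 kcal/mol at M06-2X/def2-TZVP, 17.0 kcal/mol at PBE0-D3(BJ)/def2-TZVP, 24.1 kcal/mol at ωB97X-D/def2-TZVP and 25.0 kcal/mol at ωB97M-V/def2-TZVP. Taking the shifts one at a time, in electronic energy in the gas phase, the change from B3LYP-D3(BJ)/def2-SVP to PBE0-D3(BJ)/def2-TZVP//B3LYP-D3(BJ)/def2-SVP raises the barrier, counted from the separated molecules, by 4.4 kcal/mol. Next on the board, in electronic energy in the gas phase, the change from B3LYP-D3(BJ)/def2-SVP to ωB97X-D/def2-TZVP//B3LYP-D3(BJ)/def2-SVP raises the barrier, counted from the separated molecules, by 11.5 kcal/mol. And for the last of the three, in electronic energy in the gas phase, the change from B3LYP-D3(BJ)/def2-SVP to M06-2X/def2-TZVP//B3LYP-D3(BJ)/def2-SVP raises the barrier, counted from the separated molecules, by 15.5 kcal/mol.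

Where does the step lead? The path ends with a reaction energy that comes to -52.6 kcal/mol in electronic energy between the minima at the two ends of the path at ωB97M-V/def2-TZVP//B3LYP-D3(BJ)/def2-SVP in the gas phase. We also read a reaction energy that comes to -51.5 kcal/mol in electronic energy between the minima at the two ends of the path at B3LYP-D3(BJ)/def2-SVP in the gas phase. The separated molecules give a reaction energy that comes to -48.6 kcal/mol in electronic energy between the separate, relaxed molecules of the two sides at ωB97M-V/def2-TZVP//B3LYP-D3(BJ)/def2-SVP in the gas phase. The blind forecast of -52.0 kcal/mol for the reaction energy in electronic energy between the separate, relaxed molecules of the two sides at ωB97M-V/def2-TZVP//B3LYP-D3(BJ)/def2-SVP in the gas phase was 3.4 kcal/mol too low.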